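In the ketene `O=[C:8]=[C:3](F)F`, C3 carries two fluorine atoms and is double-bonded to C8, and C8 in turn carries the oxygen atom. In the alkyne `CC[C:7]#[C:6]F`, a triple bond joins C6 and C7; C6 bears a fluorine atom and C7 an ethyl group. The reaction as drawn is `O=[C:8]=[C:3](F)F.CC[C:7]#[C:6]F>>CC[C:7]1=[C:6](F)[C:8](=O)[C:3]1(F)F`. As drawn, from left to right, this step is a [2+2] cycloaddition of a ketene with an alkyne to a cyclobutenone. Two bonds form, C3-C7 and C8-C6. The ethyl-bearing carbon thus meets the difluorinated carbon, and the fluorine-bearing alkyne carbon meets the carbon that holds the oxygen. C3-C8, drawn double in the ketene, is drawn single in the product, and C6-C7, drawn triple in the alkyne, is drawn double. The product `CCC1=C(F)C(=O)C1(F)F` holds a four-membered ring.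

How high is the barrier on the way to this ring? What number does the same saddle point receive when the level of theory changes and the structures stay fixed? And where does the step end in energy?

Throughout, energies are given in electronic energy at ωB97M-V/def2-TZVP//B3LYP-D3(BJ)/def2-SVP in the gas phase and a barrier is counted from the separated molecules, unless something else is named. The saddle point of this step has a barrier that comes to 6.4 kcal/mol above the separated molecules, in electronic energy at ωB97M-V/def2-TZVP//B3LYP-D3(BJ)/def2-SVP in the gas phase. Level after level on the same structures (the saddle point and the minima on both sides, from B3LYP-D3(BJ)/def2-SVP), the barrier in electronic energy above the separated molecules in the gas phase reads 2.0 kcal/mol at B3LYP-D3(BJ)/def2-SVP, 4.9 kcal/mol at B3LYP/6-31G(d), 6.7 kcal/mol at ωB97X-D/6-311+G(d,p), 7.6 kcal/mol at ωB97X-D/def2-TZVP and 6.4 kcal/mol at ωB97M-V/def2-TZVP. The level that supplied the geometries also serves as a reference for three shifts. Set against B3LYP-D3(BJ)/def2-SVP, B3LYP/6-31G(d)//B3LYP-D3(BJ)/def2-SVP raises the barrier, counted from the separated molecules, by 2.9 kcal/mol; both barriers are in electronic energy in the gas phase. In the same way, set against B3LYP-D3(BJ)/def2-SVP, ωB97X-D/6-311+G(d,p)//B3LYP-D3(BJ)/def2-SVP raises the barrier, counted from the separated molecules, by 4.7 kcal/mol; both barriers are in electronic energy in the gas phase. The third comparison runs alike: set against B3LYP-D3(BJ)/def2-SVP, ωB97X-D/def2-TZVP//B3LYP-D3(BJ)/def2-SVP raises the barrier, counted from the separated molecules, by 5.6 kcal/mol; both barriers are in electronic energy in the gas phase.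

Now to where the step leads. The path shows a reaction energy of -83.0 kcal/mol between the minima at the two ends of the path, in electronic energy at B3LYP-D3(BJ)/def2-SVP in the gas phase. The step ends with a reaction energy of -86.0 kcal/mol between the minima at the two ends of the path, in electronic energy at ωB97M-V/def2-TZVP//B3LYP-D3(BJ)/def2-SVP in the gas phase.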